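Follow the step `CC[N+:3](=[CH2:7])[O-:6].C/[CH:1]=[CH:8]/[N+](=O)[O-]>>CC[N:3]1[CH2:7][C@H:8]([N+](=O)[O-])[C@@H:1](C)[O:6]1` along its path from the reactant end to the product end, and state where its transition state lies and how high its barrier is.

Two bonds have to be made, and no bond has to be broken outright. C7-C8 forms between the methylene carbon of `[CH2:7]=[N+:3]([O-:6])CC` and the alkene carbon of `C/[CH:1]=[CH:8]/[N+](=O)[O-]` that carries the nitro group. O6-C1 forms between the oxygen of the nitrone and the alkene carbon that carries the methyl group. On the nitrone side, C7-N3 drops to a single bond. On the alkene side, C8-C1 drops to a single bond. The methyl and nitro groups are drawn trans across the alkene. N3 carries the ethyl group and is joined to O6 on both sides of the arrow. In the nitrone, N3 is drawn with a positive formal charge and O6 with a negative one; in the product `CC[N:3]1[CH2:7][C@H:8]([N+](=O)[O-])[C@@H:1](C)[O:6]1` both are drawn neutral. That product holds a new ring of five atoms, which reads round as N3, C7, C8, C1 and O6. The ring bears the ethyl group on N3, the nitro group on C8 and the methyl group on C1, and the nitro group itself is drawn alike on both sides.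

The step drawn here, read from left to right, is a 1,3-dipolar cycloaddition of a nitrone to an alkene. The transition state treated here is the endo one, with the nitro group as the reference group. The path has a single stage.

Following the path calls for energies and bond orders. The level is B3LYP-D3(BJ)/def2-SVP in the gas phase and the energies are given in electronic energy, unless something else is named; a barrier is counted from the complex of the two partners. By bond order is meant the Wiberg bond order in the IAO basis. The atoms to look at are two pairs: C7 with C8, and O6 with C1. 4% into the stretch of the path in which the bonds change, the electronic energy at B3LYP-D3(BJ)/def2-SVP in the gas phase stands at 2.8 kcal/mol above the complex of the two partners; C7-C8 is 2.77 Å long (bond order 0.06), O6-C1 is 2.38 Å long (0.11).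

Where does the transition state lie? The transition state is reached at 50% of the stretch of the path in which the bonds change. How far have the bond changes come there? Judged by how far the bond changes have come, the transition state is early.

How high is the barrier? The calculation gives a barrier above the complex of the two partners, in electronic energy at B3LYP-D3(BJ)/def2-SVP in the gas phase that comes to 10.6 kcal/mol. Beside it stands a barrier above the complex of the two partners, in electronic energy at ωB97M-V/def2-TZVP//B3LYP-D3(BJ)/def2-SVP in the gas phase that comes to 12.9 kcal/mol.

Now the same two pairs of atoms once more, C7 with C8 and O6 with C1. 96% into the stretch of the path in which the bonds change, the electronic energy at B3LYP-D3(BJ)/def2-SVP in the gas phase stands at 14.6 kcal/mol below the complex of the two partners; C7-C8 is 1.64 Å long (bond order 0.90), O6-C1 is 1.51 Å long (0.88). At 96% of that stretch the path is not yet at its end: the energy there lies 5.9 kcal/mol above the minimum at the product end of the path. The step comes with a -20.5 kcal/mol reaction energy between the minima at the two ends of the path, in electronic energy at B3LYP-D3(BJ)/def2-SVP in the gas phase.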